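`[H]/[N:1]=[C:5](C)\[C:2](C)=[CH:4]\O`

Which bonds have to be made and which have to change order among N1, C5, C2 and C4 in `[H]/[N:1]=[C:5](C)\[C:2](C)=[CH:4]\O>>C[C:5]1=[C:2](C)[CH:4](O)[NH:1]1`? What changes in this step is this: a carbon-nitrogen bond forms, a carbon-carbon single bond becomes a double bond, a carbon-carbon double bond becomes a single bond and a carbon-nitrogen double bond becomes a single bond; the class of this step holds steps that start from one molecule, taken from a public data set and computed anew, that share one pattern of such changes with it. In the steps of one class the same bonds change and the same ones share an atom; the members have at most 9 non-hydrogen atoms.

C4-N1 has to be made: it forms between the two ends of the chain. C2-C4 drops to a single bond, C5-N1 drops to a single bond, and C5-C2 rises to a double bond. The reactant is an open chain of the four reacting atoms N1, C5, C2 and C4, an isomer of the product, with a carbon-nitrogen double bond at one end, a carbon-carbon double bond at the other and the single bond C5-C2 between them. N1 is an imine nitrogen bearing one hydrogen. C5 and C2 each carry a methyl group. C4 bears one hydrogen and a hydroxyl group, which gives the chain an enol end. At the saddle point the reacting atoms form a ring of four atoms. The product is new in its closed ring of four atoms, whose one double bond joins the two methyl-bearing carbons; C4 is now a ring carbon with its hydrogen and hydroxyl group on it, and N1 a ring amine nitrogen bearing its hydrogen.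

In this class one molecule passes through the saddle point; its barriers here are measured from the minimum at the reactant end of the path, at B3LYP-D3(BJ)/def2-SVP, gas phase, on that level's own geometries and harmonic frequencies. The energy that vibrations keep at absolute zero, the zero-point energy, differs between starting point and saddle point: that difference is added to the electronic barrier. This step has an electronic barrier of 43.7 kcal/mol; with zero-point energy it stands at 42.5 kcal/mol: a correction of -1.2 kcal/mol. Among 212 steps of this class the correction runs from -2.0 kcal/mol to -0.8 kcal/mol in four cases of five, with -1.3 kcal/mol as its median; the step told here lies inside that range. A margin of 0.7 kcal/mol around the electronic barrier less 1.3 kcal/mol took in at least four in five of these steps: keep it for a further step. Here: 43.7 kcal/mol less 1.3 kcal/mol leaves 42.4 kcal/mol, against 42.5 kcal/mol computed: 0.1 kcal/mol apart, inside the margin.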